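`C[n:9]1[cH:1][n:5]c[cH:3]1`

Two bonds carry the step as drawn: C3-H3 breaks and N9-H3 forms. The hydrogen H3 leaves the ring carbon C3 and ends on the neighbouring ring nitrogen N9, the one that holds the methyl group. The reactant is `Cn1ccnc1`, a five-membered ring with two nitrogens, written with its labels as `C[n:9]1[cH:1][n:5]c[cH:3]1`. The product is `C[NH+:9]1[C-:3]=C[N:5]=[CH:1]1`, in which N9 has four substituents and a formal positive charge while C3, now bare of hydrogen, has a formal negative charge. N9 and C3 are directly bonded, so the hydrogen passes between adjacent atoms. At the saddle point the atoms C3, H3 and N9 form a three-membered ring; C1 and N5 are among the named atoms and stand outside that ring.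

The saddle point and the minima on both sides of it were optimised at B3LYP-D3(BJ)/def2-SVP in the gas phase. Every other level discussed below is a single point on those structures. For a case of this kind the questions are plain ones. How high is the barrier for moving H3 across? By how much does the number differ when the energy is taken at another level? What part of it belongs to the dispersion term? As to convention, energies are given in electronic energy at B3LYP-D3(BJ)/def2-SVP in the gas phase, unless something else is named, and a barrier is counted from the minimum at the reactant end of the path.

The dispersion term can be isolated at the geometry's own level: at B3LYP-D3(BJ)/def2-SVP, in electronic energy, the D3(BJ) dispersion term moves the barrier, counted from the minimum at the reactant end of the path, by 0.5 kcal/mol, which counts as about the same. Next comes the first of the two levels with the triple-zeta basis set, where, in electronic energy in the gas phase, the change from B3LYP-D3(BJ)/def2-SVP to M06-2X/def2-TZVP//B3LYP-D3(BJ)/def2-SVP lowers the barrier, counted from the minimum at the reactant end of the path, by 2.6 kcal/mol. For the remaining level, in electronic energy in the gas phase, the change from B3LYP-D3(BJ)/def2-SVP to ωB97M-V/def2-TZVP//B3LYP-D3(BJ)/def2-SVP lowers the barrier, counted from the minimum at the reactant end of the path, by 3.5 kcal/mol.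

With the shifts stated, the barriers themselves can be set side by side for this one saddle point. What is shown is a set of four values for one hydrogen transfer; which of them to trust is a question these calculations leave open. In the computed results, the barrier in electronic energy above the minimum at the reactant end of the path in the gas phase, always with the saddle point and the minima on both sides as optimised at B3LYP-D3(BJ)/def2-SVP, comes to 94.8 kcal/mol at B3LYP-D3(BJ)/def2-SVP, 95.3 kcal/mol at B3LYP/def2-SVP, 92.2 kcal/mol at M06-2X/def2-TZVP and 91.2 kcal/mol at ωB97M-V/def2-TZVP.

How do the two ends of the path stand to each other? The geometry's own level yields an 85.0 kcal/mol reaction energy in electronic energy between the minima at the two ends of the path at B3LYP-D3(BJ)/def2-SVP in the gas phase. Leaving out the dispersion term, the calculation finds an 85.9 kcal/mol reaction energy in electronic energy between the minima at the two ends of the path at B3LYP/def2-SVP//B3LYP-D3(BJ)/def2-SVP in the gas phase. The third level in the sequence returns an 81.4 kcal/mol reaction energy in electronic energy between the minima at the two ends of the path at M06-2X/def2-TZVP//B3LYP-D3(BJ)/def2-SVP in the gas phase. The last of the four levels has an 80.0 kcal/mol reaction energy in electronic energy between the minima at the two ends of the path at ωB97M-V/def2-TZVP//B3LYP-D3(BJ)/def2-SVP in the gas phase.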